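One bond to make and one to break, in `CC[C:5](=[O:6])/[CH:7]=[C:8](/C)[O:4][C:1](=O)C1CCC1>>CC/[C:5]([O:6][C:1](=O)C1CCC1)=[CH:7]/[C:8](C)=[O:4]`: O6-C1 is the new one, O4-C1 the one to go. The step drawn here, read from left to right, is a 1,5-shift of an acyl group between the two oxygens of an enol ester of a 1,3-dicarbonyl compound.

Start with the left-hand molecule, `CC[C:5](=[O:6])/[CH:7]=[C:8](/C)[O:4][C:1](=O)C1CCC1`. Its backbone runs through C5, C7 and C8. C5 is a ketone carbon: it carries the double bond to O6 and an ethyl group. C7 carries one hydrogen, and it is joined to C5 by a single bond and to C8 by a double bond. C8 carries a methyl group and O4, and O4 in turn is tied to C1. C1 is the carbonyl carbon of the ester: besides O4 it holds its own carbonyl oxygen, which has no label, and one carbon of a ring. That ring is a cyclobutane, with four carbons. The left-hand molecule thus has an enol ester at the O4 end and a plain ketone at the O6 end.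

Now the right-hand molecule, `CC/[C:5](=[CH:7]/[C:8](C)=[O:4])[O:6][C:1](=O)C1CCC1`. C1 has changed its oxygen partner: with its carbonyl oxygen and its cyclobutane ring it now hangs on O6. C5 keeps its ethyl group and holds O6 and the double bond to C7. C7 still carries its one hydrogen. C8 keeps its methyl group and is now a ketone carbon, with O4 as its carbonyl oxygen.

The backbone has to adjust to the move of C1. C5-C7 rises to a double bond and C8-O4 rises to a double bond. O6-C5 drops to a single bond and C7-C8 drops to a single bond. All of this belongs to the same step, along with the new O6-C1 and the loss of O4-C1.

Both sides are therefore enol esters of one and the same diketone, with the acyl group on the oxygen of the other end. The two ends of that diketone differ at the carbons next to the oxygens: C5 bears the ethyl group and C8 bears the methyl group. C7 lies between them, and C1 is the atom handed from O4 to O6.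

Counted from the minimum at the reactant end of the path, the energies are electronic, at B3LYP-D3(BJ)/def2-SVP in the gas phase; how far a bond has come is measured by the share made of its change in Wiberg bond order from end to end of the path. The step has a barrier of 12.7 kcal/mol and a reaction energy of +0.6 kcal/mol. The saddle point has O6-C1 at 1.74 Å (bond order 0.47) and O4-C1 at 1.74 Å (bond order 0.48). There the two forming and breaking bonds have come 50% of their way on the mean; in its class, 73 steps computed alike, the median is 50% and eight of ten lie between 49% and 51%: this step lies at that median. Up to a reaction energy of +0.3 kcal/mol, their median, these steps make up the half with the lower reaction energies, with saddle points at a median of 50%; the other half at 51%: within a point of each other: in this class the two halves do not part; this step is of the half with the higher reaction energies. Over 87 classes computed alike the classes' saddle points lie at a median of 27% in the most downhill third of the classes, by their median reaction energies (-107.9 kcal/mol to -31.5 kcal/mol), of 39% in the middle third and of 51% in the third at the uphill end (-9.5 kcal/mol to +39.7 kcal/mol); this step's class, at +0.3 kcal/mol, stands in the last third; for related steps textbooks know this direction, the more downhill the earlier the saddle point, as the Hammond postulate. Eight of ten or more of the steps of this step's class keep within one point of its median; allow for as much on a next step of the class.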